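On seeing `C/[N+:9]([CH2-:3])=[CH:8]/C.C[C:7]#[C:2]c1ccccn1>>C[N:9]1[CH2:3][C:2](c2ccccn2)=[C:7](C)[C@@H:8]1C`, the forecaster thought the left-hand molecule would be a strong electron donor. As drawn, from left to right, this step is a 1,3-dipolar cycloaddition of an azomethine ylide to an alkyne. Partner A is `[CH2-:3]/[N+:9](C)=[CH:8]\C`, which bears C3, C8 and N9, and partner B is `C[C:7]#[C:2]c1ccccn1`, which bears C2 and C7.

I read the drawing next. C3 is a bare methylene on N9. C8 bears a methyl group and is drawn double-bonded to N9. N9 carries the positive charge and C3 the negative one. C7 bears a methyl group. C2 bears the pyridine ring. C7-C2 is drawn triple on the left and double on the right, and C8-N9 goes from double to single. Two bonds must form: C8-C7 and C3-C2. The product has a five-membered ring with N9 in it.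

Now I retell the forecast, one line at a time. The forecaster reasoned that partner A carried no withdrawing group. The forecaster judged that the pyridyl ring on C2 would make partner B a modest acceptor. That pairing should give a low electronic barrier. The forecaster argued that the entropy penalty of association would push the free energy of activation up. Its barrier came from those two lines of thought.

Next, the place of the transition state on the path. The forecaster reasoned that forming two new single bonds from a pi bond and an ylide would be strongly exergonic. It concluded that the transition state should sit early.

Then the two lengths. The forecaster judged C3 to be the most accessible and most nucleophilic end of partner A. The forecaster reasoned that C8 would be the harder end to bring in, with its methyl group meeting the methyl group on C7. So C3-C2 should be the shorter bond at the transition state, and C8-C7 should be the longer one. It guessed a length for each.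

I turn to the calculation now and take one thing at a time. I start with the orbitals. For partner A I write down the HOMO of partner A at -4.1 eV at B3LYP-D3(BJ)/def2-SVP and the LUMO of partner A at 0.2 eV at B3LYP-D3(BJ)/def2-SVP. For partner B I write down the HOMO of partner B at -6.5 eV at B3LYP-D3(BJ)/def2-SVP and the LUMO of partner B at -1.2 eV at B3LYP-D3(BJ)/def2-SVP. Which pairing has the narrower gap? The gap from the HOMO of partner B to the LUMO of partner A at B3LYP-D3(BJ)/def2-SVP, 6.7 eV, is larger than the gap from the HOMO of partner A to the LUMO of partner B at B3LYP-D3(BJ)/def2-SVP, 2.9 eV.

How many stages does the path have? The path runs in one stage.

I need the convention before any energy. Unless something else is named, barriers are counted from the separated molecules and given in free energy (harmonic, 1 M), in the gas phase, at ωB97M-V/def2-TZVP//B3LYP-D3(BJ)/def2-SVP.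

How high is the climb? The calculation gives a barrier of 15.8 kcal/mol in free energy (harmonic, 1 M) above the separated molecules at ωB97M-V/def2-TZVP//B3LYP-D3(BJ)/def2-SVP in the gas phase. The blind forecast of 20.0 kcal/mol for the barrier in free energy (harmonic, 1 M) above the separated molecules at ωB97M-V/def2-TZVP//B3LYP-D3(BJ)/def2-SVP in the gas phase was 4.2 kcal/mol too high.

Where does the step end? The two sides of the arrow are separated by a -66.4 kcal/mol reaction energy in free energy (harmonic, 1 M) between the separate, relaxed molecules of the two sides at ωB97M-V/def2-TZVP//B3LYP-D3(BJ)/def2-SVP in the gas phase.

What does each partner pay to take on its shape at the saddle point? The electronic distortion energy of partner A at B3LYP-D3(BJ)/def2-SVP in the gas phase, 7.0 kcal/mol, and that of partner B, 8.0 kcal/mol, are about the same. Once distorted, the two partners meet with an electronic interaction energy of -18.0 kcal/mol between the two distorted partners at the transition state at B3LYP-D3(BJ)/def2-SVP in the gas phase.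

Now the geometry of the saddle point. The optimised structure has C8-C7 measuring 2.32 Å at the transition state. The forecast of 2.48 Å for C8-C7 was 0.16 Å too long. On the other new bond I find C3-C2 measuring 2.62 Å. The forecast of 2.25 Å for C3-C2 was 0.37 Å too short. For scale I note C8-C7 measuring 1.52 Å at the product end of the path and C3-C2 measuring 1.51 Å.

Lengths are one measure. Electrons are another. Bond orders are Wiberg bond orders in the IAO basis and charges are IAO charges, at B3LYP-D3(BJ)/def2-SVP. The new bonds stand at a bond order of 0.27 for C8-C7 at the transition state and a bond order of 0.17 for C3-C2. Inside the partners I read a bond order of 1.28 for C8-N9, a bond order of 1.38 for C3-N9 and a bond order of 2.47 for C7-C2.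

Charge crosses between the partners as well. Partner A has given up 0.23 e of charge at the transition state, and partner B has taken up 0.23 e of charge at the transition state. I check one atom on its way along the path: the calculation starts with -0.40 e on C3 at the reactant end of the path and reaches -0.28 e on C3 at the transition state.

How far have the bonds come? C8-C7 has made 26% of its change in bond order, and C3-C2 has made 16% of its change in bond order. The two forming bonds have made 21% of their change in bond order on average. The blind forecast that the transition state would be early holds: this is an early transition state.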